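Which bonds change in `CC/[C:2]([C:9](=[OH+])[CH:5]=[CH2:3])=[CH:4]\C>>CC[C:2]1=[C:9](O)[CH+:5][CH2:3][C@H:4]1C`, and what barrier does the step have? As drawn, from left to right, this step is a Nazarov cyclisation.

The bond to be made is C3-C4, the one new bond of the step. No bond between two atoms is lost: C3-C5 drops to a single bond and C2-C4 drops to a single bond, each of them a double bond in the reactant.

The reactant is a cation with a chain of five carbons, C3, C5, C9, C2 and C4, with C9 at its centre. C9 carries the oxygen, drawn as a protonated carbonyl group: the formal positive charge stands on that oxygen, which bears one hydrogen. On one side of C9 stands a vinyl arm, in which C5 bears one hydrogen and C3 is a methylene end. On the other side stands a substituted alkene arm, in which C2 bears an ethyl group and C4 bears one hydrogen and a methyl group. The two chain ends to be joined are C3, with its two hydrogens, and C4, with its methyl group.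

The product is also a cation, with a five-membered carbon ring of C2, C9, C5, C3 and C4, closed by the new C3-C4 bond. C3 is now a ring methylene, and C4 a ring carbon with a hydrogen and a methyl group, drawn with a defined configuration. The oxygen on C9 is now a neutral hydroxyl group, the ring double bond joins C9 to the ethyl-bearing C2, and the formal positive charge stands on C5.

On geometries from B3LYP-D3(BJ)/def2-SVP throughout: electronic energies in the gas phase, with barriers from the reactant at its lowest located minimum. This step's barrier is 18.5 kcal/mol at B3LYP/def2-SVP and 17.0 kcal/mol at B3LYP-D3(BJ)/def2-SVP: it moves by -1.5 kcal/mol. Among the 133 steps of its class computed alike the median move is -1.4 kcal/mol; between -2.2 kcal/mol and -0.6 kcal/mol lie eight of ten: this step lies inside that span. In eight of ten or more of these steps the class's median, added to the barrier at B3LYP/def2-SVP, gave the barrier at B3LYP-D3(BJ)/def2-SVP to within 0.8 kcal/mol: on a next step of the class computed alike allow for that much. For this step the sum is 17.1 kcal/mol and the barrier at B3LYP-D3(BJ)/def2-SVP 17.0 kcal/mol: 0.1 kcal/mol apart, within the allowance; taken as it is, the barrier at B3LYP/def2-SVP misses that at B3LYP-D3(BJ)/def2-SVP by 1.5 kcal/mol; this step is itself among the 133 steps counted.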